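`O=C[C:7]1([N+:4](=[O:3])[O-:9])CCCCC[CH2:5]1`

A nitro group and an aldehyde group share one ring carbon, C7, in `O=C[C:7]1([N+:4](=[O:3])[O-:9])CCCCC[CH2:5]1`, and the neighbouring ring carbon C5 is a methylene carbon that bears H5 and one further hydrogen. The reaction as drawn is `O=C[C:7]1([N+:4](=[O:3])[O-:9])CCCCC[CH2:5]1>>O=C[C:7]1=[CH:5]CCCCC1.[N:4](=[O:3])[OH:9]`. The step drawn here, read from left to right, is a five-centre loss of nitrous acid from a nitroalkane. The reactant's ring is saturated and has seven carbon atoms. C7 bears no hydrogen: its four bonds go to the aldehyde carbon, to N4, to C5 and to its other ring neighbour. N4 carries a formal positive charge and is bonded to C7, to O3 by a double bond, and to O9, which carries a formal negative charge. Two drawn bonds break and one forms: H5-C5 and C7-N4 break, and H5-O9 forms. Hydrogen H5 passes from a ring carbon to an oxygen of the departing nitro group. In the ring product `O=C[C:7]1=[CH:5]CCCCC1`, C5-C7 has risen to a double bond, C5 bears one hydrogen and C7 bears the aldehyde group. The neutral fragment `[O:3]=[N:4][OH:9]` has the former H5 on O9. Electronic energies in the gas phase, barriers from the reactant at its lowest located minimum; both levels on geometries from B3LYP-D3(BJ)/def2-SVP. This step's barrier is 38.0 kcal/mol at B3LYP/def2-SVP and 38.7 kcal/mol at B3LYP-D3(BJ)/def2-SVP: it moves by +0.7 kcal/mol. In its class 94 steps are computed alike, median move +0.4 kcal/mol; eight of ten of those steps lie between -0.3 kcal/mol and +1.1 kcal/mol: this step lies inside that span. The class's median move, +0.4 kcal/mol, is slight, and the allowance is what counts; take what B3LYP/def2-SVP gives for the barrier of a next step computed alike, add the class's median, and the result estimates the B3LYP-D3(BJ)/def2-SVP barrier within an allowance of 0.7 kcal/mol: in the class itself that held for eight of ten or more of the steps. The bare distance between this step's two barriers is 0.7 kcal/mol; the median puts the sum at 38.4 kcal/mol, a distance of 0.3 kcal/mol: within the allowance. This step is one of the 94 steps counted.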